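`CC(C)(C)[N:2]=[N+:4]=[N-:9].C/[CH:5]=[CH:6]/C=O>>CC(C)(C)[N:2]1[N:4]=[N:9][C@H:6](C=O)[C@H:5]1C`

`C[Si](C)(C)[N:2]=[N+:4]=[N-:9].C/[CH:5]=[CH:6]/C=O>>C[Si](C)(C)[N:2]1[N:4]=[N:9][C@H:6](C=O)[C@H:5]1C`

Read from left to right, both reactions drawn here are of one class: each is a 1,3-dipolar cycloaddition of an azide to an alkene.

One swap separates the two drawings: the group on N2 is tert-butyl in the tert-butyl member and trimethylsilyl in the trimethylsilyl member. Nothing else differs. In the tert-butyl member N2 is bonded to a quaternary carbon; in the trimethylsilyl member it is bonded to a silicon bearing three methyl groups. Either way the group sits directly on N2, a reacting atom.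

Each azide is a chain of three nitrogens, N2, N4 and N9, with the formal plus charge on N4 and the formal minus charge on N9. The alkene is crotonaldehyde in both members: a trans double bond C5-C6, with a methyl group on C5 and the aldehyde group on C6.

The bond changes are the same in both. Two bonds form, N2-C5 and N9-C6. No bond breaks as drawn; C5-C6 drops to a single bond, and N2-N4 drops to a single bond. Each product is a neutral triazoline, a five-membered ring of N2, N4, N9, C6 and C5 with a double bond between N4 and N9. The changed group stays on N2, the methyl group on C5 and the aldehyde group on C6.

Gaps of 1.0 kcal/mol or less are left uncalled; the two barriers have one kind of zero: the separated molecules; the energies at both levels rest on the geometries optimised at B3LYP-D3(BJ)/def2-SVP; the numbers compared are electronic energies in the gas phase.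

For the tert-butyl member the barrier at B3LYP-D3(BJ)/def2-SVP is 10.0 kcal/mol, for the trimethylsilyl member it is 12.7 kcal/mol: the tert-butyl member has the lower one, by 2.7 kcal/mol.

At B3LYP-D3(BJ)/def2-TZVP, the tert-butyl member has a barrier of 15.6 kcal/mol and the trimethylsilyl member one of 18.4 kcal/mol; the tert-butyl member's is the lower by 2.8 kcal/mol.

Between B3LYP-D3(BJ)/def2-SVP and B3LYP-D3(BJ)/def2-TZVP the two barriers move by +5.6 kcal/mol (the tert-butyl member) and +5.7 kcal/mol (the trimethylsilyl member); the gap between the two, counted as the trimethylsilyl member's barrier less the tert-butyl member's, changes from +2.7 kcal/mol to +2.8 kcal/mol, by 0.1 kcal/mol.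

With 490 pairs of 505 reactions of this class counted, by size, the median move is 4.1 kcal/mol for a barrier and 0.5 kcal/mol for a gap, and eight gaps of ten move by 1.0 kcal/mol or less; the order that is called at B3LYP-D3(BJ)/def2-SVP, in 278 pairs, stands at B3LYP-D3(BJ)/def2-TZVP in 234, is turned round in none and is too close to call in 44; this pair is among those counted.

Where a further pair of the class comes in, the gap at B3LYP-D3(BJ)/def2-SVP stands for the gap at B3LYP-D3(BJ)/def2-TZVP, give or take 1.0 kcal/mol in eight cases of ten; a single barrier is another matter: its median move, 4.1 kcal/mol, is at least twice the gap's, 0.5 kcal/mol; what is counted is how the change of level carries through a pair, not the error of either level.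

Here the gap moves by 0.1 kcal/mol and so lies within the 1.0 kcal/mol that eight of ten keep; and the order stands: the lower barrier is the tert-butyl member's at B3LYP-D3(BJ)/def2-SVP and at B3LYP-D3(BJ)/def2-TZVP.

How often such an estimate holds was counted on some computed cases of the class; for further cases it may hold less often.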